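Where is the ring of atoms in which the bonds change? It is read from the reaction as drawn: `C[C:8](=O)[CH2:5]/[N:2]=[CH:9]/C>>C[C:8](=O)[N:2]1[CH:9](C)[CH2:5]1`.

This step is classed by the bonds that change in it: a carbon-carbon bond forms, a carbon-nitrogen bond forms, a carbon-carbon bond breaks and a carbon-nitrogen double bond becomes a single bond; the other members are steps that start from one molecule, taken from a public data set and computed anew, that share this pattern. For the class it counts which bonds change and which of them share an atom, nothing else in the molecule; no member has more than 10 non-hydrogen atoms.

Which atoms make up that ring? C5, C8, N2 and C9 are the reacting atoms, and at the saddle point they form a ring of four atoms, in the order C5, C8, N2, C9.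

What is the reactant? It is an open-chain imine whose nitrogen carries a ketone side chain. N2 has a double bond to C9 and a single bond to the methylene carbon C5. C9 bears a methyl group and one hydrogen. C5 is joined to C8, the carbonyl carbon of the ketone, and C8 bears the oxygen and a second methyl group.

Which bonds change? C5-C8 breaks and C8-N2 forms. C5-C9 forms as well, and C9-N2 drops to a single bond.

What is new in the product? It is an aziridine: N2, C5 and C9 close a three-membered ring. N2 now bears the acetyl group built on C8, C5 is a ring methylene, and C9 is a ring carbon bearing the methyl group and one hydrogen.

One level throughout, B3LYP-D3(BJ)/def2-SVP, gas phase, geometries and harmonic frequencies included; in this class one molecule passes through the saddle point; each barrier is taken from the minimum at the reactant end of the path. A barrier with zero-point energy is the electronic barrier plus the change in the energy that vibrations retain at absolute zero. This step's barrier is 82.6 kcal/mol in electronic energy and 80.9 kcal/mol with zero-point energy: a correction of -1.7 kcal/mol. Among 99 steps of this class the correction runs from -3.3 kcal/mol to -1.5 kcal/mol in four cases of five, with -2.4 kcal/mol as its median; the step told here lies inside that range. On a further step of the class take 2.4 kcal/mol off the electronic barrier and keep a margin of 0.9 kcal/mol: that held in at least four of five counted steps. The rule's answer for this step is 80.2 kcal/mol, the calculated barrier 80.9 kcal/mol; they part by 0.7 kcal/mol: inside the margin.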